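Look at the reaction as drawn: `C1CC1[N+:5](=[CH2:7])[O-:4].Fc1ccc([C:3]#[CH:2])cc1>>Fc1ccc([C:3]2=[CH:2][CH2:7][N:5](C3CC3)[O:4]2)cc1`. What sits on the reacting atoms? On the left, N5 carries a positive formal charge and a cyclopropyl ring, O4 carries the negative charge, and C7 is a bare methylene end. On the alkyne, C2 is the terminal carbon with its hydrogen, and C3 bears the fluorophenyl ring. Which bonds must change? C7-C2 forms, O4-C3 forms, C2-C3 drops from a triple to a double bond, and C7-N5 drops to a single bond. In the product, C3, C2, C7, N5 and O4 make a ring of five atoms, with the cyclopropyl ring on N5 and the fluorophenyl ring on C3.

As drawn, from left to right, this step is a 1,3-dipolar cycloaddition of a nitrone to an alkyne.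

Where was the geometry found? The saddle point and the minima on both sides were optimised at B3LYP-D3(BJ)/def2-SVP, and at the saddle point the reacting atoms form a ring of five atoms. Every other level you meet here is a single point on those geometries. How high is this saddle point? How far does the number differ from level to level?

Unless the sentence names something else, read every energy as electronic energy at B3LYP-D3(BJ)/def2-SVP in the gas phase and every barrier as measured from the separated molecules. Start at the geometry's own level, where the calculation arrives at a 7.3 kcal/mol barrier at B3LYP-D3(BJ)/def2-SVP in the gas phase, in electronic energy, above the separated molecules. Now change the basis set alone. That single point gives a 6.4 kcal/mol barrier at B3LYP-D3(BJ)/6-31G(d)//B3LYP-D3(BJ)/def2-SVP in the gas phase, in electronic energy, above the separated molecules. Then return to the original basis set and change the functional. One single point brings a 5.9 kcal/mol barrier at PBE0-D3(BJ)/def2-SVP//B3LYP-D3(BJ)/def2-SVP in the gas phase, in electronic energy, above the separated molecules. The other brings a 10.1 kcal/mol barrier at ωB97X-D/def2-SVP//B3LYP-D3(BJ)/def2-SVP in the gas phase, in electronic energy, above the separated molecules.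

Now the product side, in the same order of levels. Here you read a reaction energy of -51.3 kcal/mol at B3LYP-D3(BJ)/def2-SVP in the gas phase, in electronic energy, between the separate, relaxed molecules of the two sides. The change of basis set brings a reaction energy of -53.2 kcal/mol at B3LYP-D3(BJ)/6-31G(d)//B3LYP-D3(BJ)/def2-SVP in the gas phase, in electronic energy, between the separate, relaxed molecules of the two sides. Next stands a reaction energy of -59.0 kcal/mol at PBE0-D3(BJ)/def2-SVP//B3LYP-D3(BJ)/def2-SVP in the gas phase, in electronic energy, between the separate, relaxed molecules of the two sides. The last single point has a reaction energy of -56.8 kcal/mol at ωB97X-D/def2-SVP//B3LYP-D3(BJ)/def2-SVP in the gas phase, in electronic energy, between the separate, relaxed molecules of the two sides.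

Which way does each level shift the barrier, and by how much? Take the basis set: going from B3LYP-D3(BJ)/def2-SVP to B3LYP-D3(BJ)/6-31G(d)//B3LYP-D3(BJ)/def2-SVP, in electronic energy in the gas phase, moves the barrier, counted from the separated molecules, by 0.9 kcal/mol: the two values count as about the same. Now the next single point: going from B3LYP-D3(BJ)/def2-SVP to PBE0-D3(BJ)/def2-SVP//B3LYP-D3(BJ)/def2-SVP, in electronic energy in the gas phase, lowers the barrier, counted from the separated molecules, by 1.4 kcal/mol. And the last: going from B3LYP-D3(BJ)/def2-SVP to ωB97X-D/def2-SVP//B3LYP-D3(BJ)/def2-SVP, in electronic energy in the gas phase, raises the barrier, counted from the separated molecules, by 2.8 kcal/mol. Outside that comparison, ωB97M-V/def2-TZVP, which benchmarks usually find more accurate, gives this step a barrier of 12.8 kcal/mol and a reaction energy of -52.4 kcal/mol on the same geometries.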